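Draw the two partners and look at the ends that must react. `O=[N+]([O-])/[CH:5]=[CH:1]/[CH:3]=[CH2:7]` is a diene with a nitro group on one end, at C5, and its other end, C7, is a bare methylene. Between them stand C1 and C3, each with one hydrogen. The second partner, `CC(=O)[C:8](C)=[CH2:4]`, has a carbon-carbon double bond with two very different ends: C8 carries an acetyl group and a methyl group, and C4 is a bare methylene.

Each end of the diene can meet either end of that double bond, and this is the fork. On the meta paths, C7-C8 forms and C5-C4 forms, which leaves C4 as the one ring carbon between the nitro-bearing carbon and the acetyl-bearing carbon, as in `CC(=O)[C@@:8]1(C)[CH2:7][CH:3]=[CH:1][C@@H:5]([N+](=O)[O-])[CH2:4]1`. On the ortho paths, C7-C4 forms and C5-C8 forms, which puts those two carbons side by side, as in `CC(=O)[C@@:8]1(C)[CH2:4][CH2:7][CH:3]=[CH:1][C@H:5]1[N+](=O)[O-]`. Whichever way the partners join, C3-C1 rises to a double bond. C7-C3, C1-C5 and C8-C4 each drop to a single bond. The new ring has six carbons. Each regiochemistry then comes in two forms with the same bonds, endo and exo. That gives four named paths: endo meta, exo meta, endo ortho and exo ortho, the two exo products being `CC(=O)[C@]1(C)CC=C[C@@H]([N+](=O)[O-])C1` and `CC(=O)[C@@]1(C)CCC=C[C@@H]1[N+](=O)[O-]`.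

The forecaster reasoned that the ortho paths would tie the nitro-bearing carbon to the carbon already holding acetyl and methyl. The forecaster argued that the meta paths would spread those groups apart. The forecaster expected that both meta paths would lie below both ortho paths. It judged that exo would lie below endo within each pair. It thought that the endo ortho path would be the highest of all, since an endo acetyl group would stand beside the nitro group and the two polar groups should repel each other.

Now the energies. What follows is electronic energy at ωB97M-V/def2-TZVP on geometries from B3LYP-D3(BJ)/def2-SVP in the gas phase wherever nothing else is named, with each barrier counted from the separated molecules. The blind forecast that the barriers would rise in the order the exo meta path, the endo meta path, the exo ortho path and the endo ortho path does not hold: in rising order of the barrier in electronic energy above the separated molecules at ωB97M-V/def2-TZVP//B3LYP-D3(BJ)/def2-SVP in the gas phase: the endo ortho path, 15.5 kcal/mol, and the exo ortho path, 16.4 kcal/mol, about the same; the endo meta path, 18.4 kcal/mol, and the exo meta path, 18.7 kcal/mol, about the same.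

Take the ortho pair on its own: the barrier in electronic energy above the separated molecules at ωB97M-V/def2-TZVP//B3LYP-D3(BJ)/def2-SVP in the gas phase of the endo ortho path and that of the exo ortho path lie 0.9 kcal/mol apart, which counts as about the same, and the endo ortho path and the exo ortho path lie too close to name a winner. Across the fork, the barrier in electronic energy above the separated molecules at ωB97M-V/def2-TZVP//B3LYP-D3(BJ)/def2-SVP in the gas phase of the endo ortho path lies 2.9 kcal/mol below that of the endo meta path. The barrier in electronic energy above the separated molecules at ωB97M-V/def2-TZVP//B3LYP-D3(BJ)/def2-SVP in the gas phase of the endo ortho path lies 3.2 kcal/mol below that of the exo meta path. The series as a whole spans a range of 3.2 kcal/mol between the lowest and the highest value of the barrier in electronic energy above the separated molecules at ωB97M-V/def2-TZVP//B3LYP-D3(BJ)/def2-SVP in the gas phase in the series.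

What about the products at the far side of each path? In rising order of the reaction energy in electronic energy between the separate, relaxed molecules of the two sides at ωB97M-V/def2-TZVP//B3LYP-D3(BJ)/def2-SVP in the gas phase: the exo meta path, -45.7 kcal/mol, and the endo ortho path, -45.1 kcal/mol, and the exo ortho path, -45.1 kcal/mol, about the same; the endo meta path, -43.9 kcal/mol.

Now the transition states themselves, where charges are IAO charges and bond orders are Wiberg bond orders in the IAO basis, at B3LYP-D3(BJ)/def2-SVP. Each has its reacting atoms in a ring of six atoms, with the carbonyl of the acetyl group s-cis to the reacting C8-C4 double bond. The transition state is early in all four paths.

Go through the two new bonds one path at a time, beginning with the ortho pair. C7-C4 has covered 48% of the way to its product bond order at the transition state of the endo ortho path, and C5-C8 has covered 17% of the way to its product bond order. At the transition state of the endo ortho path, C5-C8 is less advanced than C7-C4. The exo partner of that path makes the same two bonds. C7-C4 has covered 46% of the way to its product bond order at the transition state of the exo ortho path, and C5-C8 has covered 20% of the way to its product bond order. At the transition state of the exo ortho path, C5-C8 is less advanced than C7-C4.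

The meta pair makes the other two bonds. C7-C8 has covered 27% of the way to its product bond order at the transition state of the endo meta path, and C5-C4 has covered 43% of the way to its product bond order. On its exo partner, C7-C8 has covered 28% of the way to its product bond order at the transition state of the exo meta path, and C5-C4 has covered 40% of the way to its product bond order.

Charges on the diene ends come next, beginning with C7, the bare methylene end. The meta pair has C7 with a charge of -0.25 e at the transition state of the endo meta path, beside C7 with a charge of -0.24 e at the transition state of the exo meta path. The ortho pair has C7 with a charge of -0.21 e at the transition state of the exo ortho path, beside C7 with a charge of -0.22 e at the transition state of the endo ortho path.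

Does the barrier go along with the charge on C7?

Among the four paths, in every pair that differs in both, the lower barrier in electronic energy above the separated molecules at ωB97M-V/def2-TZVP//B3LYP-D3(BJ)/def2-SVP in the gas phase goes with the less negative charge on C7 at the transition state; in one further pair the barrier differs though that charge does not.

Now the other end of the diene, C5, the carbon with the nitro group. In rising order of the charge on C5 at the transition state: the endo ortho path, -0.12 e, and the exo ortho path, -0.11 e, about the same; the exo meta path, -0.08 e, and the endo meta path, -0.07 e, about the same.

And does the barrier go along with the charge on C5?

Among the four paths, in every pair that differs in both, the lower barrier in electronic energy above the separated molecules at ωB97M-V/def2-TZVP//B3LYP-D3(BJ)/def2-SVP in the gas phase goes with the more negative charge on C5 at the transition state.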